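`CO[C@@H:5]1[C:2](=O)[CH:7]=[C:6]1CC(C)C`

A methoxy group sits on C5, which also carries one hydrogen and is the stereogenic centre of the reactant. Next to it, C6 carries an isobutyl group, attached through its methylene end, so that the branching carbon of that group stands one atom away from C6. C7 carries a single hydrogen, and C2 carries the carbonyl oxygen and no other group. The reactant `CO[C@@H:5]1[C:2](=O)[CH:7]=[C:6]1CC(C)C` is a ketone built on a four-membered carbon ring, with one carbon-carbon double bond in the ring. Read around the ring, the carbonyl carbon C2 is joined to C5 on one side and to C7 on the other, C7 is joined to C6 by the ring double bond, and C6 is joined to C5. With labels on the reacting atoms, the step is drawn as `CO[C@@H:5]1[C:2](=O)[CH:7]=[C:6]1CC(C)C>>CO/[CH:5]=[C:6](/CC(C)C)[CH:7]=[C:2]=O`.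

In this step the C2-C5 bond breaks and the ring opens. C2-C7 rises to a double bond, C6-C5 rises to a double bond, and C7-C6 drops to a single bond. One molecule goes in and one comes out, and the four former ring carbons remain connected as a chain running C5, C6, C7, C2.

The product `CO/[CH:5]=[C:6](\[CH:7]=[C:2]=O)CC(C)C` is an open-chain isomer of the reactant. In it, C2 stands between C7 and the oxygen, with a double bond to each. C7 keeps its hydrogen and links C2 to C6. The isobutyl group remains on C6, the branching point of the chain. The methoxy group remains on C5, which keeps its hydrogen, stands at the end of the chain and is no longer a stereogenic centre. The double bond between C5 and C6 has a defined geometry as drawn: the methoxy group stands on the same side of it as C7 and on the opposite side from the isobutyl group.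

For this reaction's class there is a card, counted over 35 reactions that we computed ourselves; as drawn, each is an electrocyclic ring opening of a cyclobutenone to a vinylketene, and each has a path that joins its two ends; all of them are computed here along the path that forms the new stereogenic double bond in the (Z) form, start from a cyclobutenone with a group at position 4, and have an alkyl group as their varied group. Energies are electronic energies at ωB97M-V/def2-TZVP//B3LYP-D3(BJ)/def2-SVP in the gas phase; a barrier counts from the minimum at the reactant end of the path. The card's median barrier is 31.8 kcal/mol, and eight of ten of its barriers lie between 25.5 kcal/mol and 37.3 kcal/mol. With each member left out in turn, the median of the others misses its barrier by 3.9 kcal/mol on the mean and comes within two kcal/mol for 34% of them. Left out in its turn, this reaction is given 31.6 kcal/mol. Calculated, the barrier is 37.0 kcal/mol. Among the card's barriers this one lies inside the span that holds eight of ten. The estimate missed by 5.4 kcal/mol, too low; that is larger than the card's mean error of 3.9 kcal/mol. At the saddle point, for C2-C5 eight of ten of the card's reactions have 2.10 Å to 2.17 Å, the card estimates 2.12 Å, and the calculation gives 2.10 Å. The saddle point is central, judged by how far the bond changes have come.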